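The frontier orbitals belong to two molecules: partner A is `C[C:3](C#N)=[N+:4]=[N-:9]`, which bears C3, N4 and N9, and partner B is `C[C:2](C)=[N:5]CC#N`, which bears C2 and N5. Partner A has the HOMO of partner A at -6.7 eV at B3LYP-D3(BJ)/def2-SVP and the LUMO of partner A at -2.4 eV at B3LYP-D3(BJ)/def2-SVP. Partner B has the HOMO of partner B at -7.1 eV at B3LYP-D3(BJ)/def2-SVP and the LUMO of partner B at -0.6 eV at B3LYP-D3(BJ)/def2-SVP. Which filled orbital lies closer to which empty one? The gap from the HOMO of partner A to the LUMO of partner B at B3LYP-D3(BJ)/def2-SVP, 6.1 eV, is larger than the gap from the HOMO of partner B to the LUMO of partner A at B3LYP-D3(BJ)/def2-SVP, 4.7 eV.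

What do these molecules make? As drawn, the step reads `C[C:3](C#N)=[N+:4]=[N-:9].C[C:2](C)=[N:5]CC#N>>C[C@:3]1(C#N)[N:4]=[N:9][N:5](CC#N)[C:2]1(C)C`. As drawn, from left to right, this step is a 1,3-dipolar cycloaddition of a diazo compound to an imine.

Which bonds change on paper? C3 carries a methyl group and a cyano group and is double-bonded to N4, which is double-bonded to the terminal N9. C2 carries two methyl groups and is double-bonded to N5, which bears a cyanomethyl group. Two bonds form, C3-C2 and N9-N5, and C3-N4 and C2-N5 each drop to a single bond. A ring of five atoms closes through C3, N4, N9, N5 and C2.

Do these changes fall into one stretch of the path? Along the path the bonds change in one stage.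

How long are the new bonds at the saddle point? The optimised structure has 2.14 Å for C3-C2 and 2.04 Å for N9-N5 at the transition state.

How far have they come? Here, by bond order is meant the Wiberg bond order in the IAO basis, by charge the IAO charge, at B3LYP-D3(BJ)/def2-SVP. The bond order of C3-C2 at the transition state, 0.43, and that of N9-N5, 0.40, are about the same. On average the two forming bonds stand at 40% of their change in bond order at the transition state, and the calculation has a synchronicity of 0.85 at the transition state. The bonds of the two partners stand at a bond order of 1.07 for C3-N4 at the transition state, a bond order of 1.41 for C2-N5 and a bond order of 2.33 for N4-N9. Where does this place the saddle point between the two ends? The saddle point is central.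

Which way has electron density moved by then? Partner A has given up 0.08 e of charge at the transition state, and partner B has taken up 0.08 e of charge at the transition state.

What does it cost to bend each partner into shape? Energies enter here, and energies are given in electronic energy with zero-point energy at PBE0-D3(BJ)/def2-TZVP//B3LYP-D3(BJ)/def2-SVP in the gas phase and a barrier is counted from the complex of the two partners, unless something else is named. The electronic distortion energy of partner A at B3LYP-D3(BJ)/def2-SVP in the gas phase, 28.1 kcal/mol, is larger than that of partner B, 15.9 kcal/mol. Against that cost stands an electronic interaction energy of -23.8 kcal/mol between the two distorted partners at the transition state at B3LYP-D3(BJ)/def2-SVP in the gas phase.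

How high is the step? The climb comes out as a barrier of 29.8 kcal/mol above the complex of the two partners, in electronic energy with zero-point energy at PBE0-D3(BJ)/def2-TZVP//B3LYP-D3(BJ)/def2-SVP in the gas phase.

Where does it end? The five-membered ring stands at a reaction energy that comes to -12.2 kcal/mol between the minima at the two ends of the path, in electronic energy with zero-point energy at PBE0-D3(BJ)/def2-TZVP//B3LYP-D3(BJ)/def2-SVP in the gas phase.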